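As drawn, `Cl[C:2]#[N+:1][O-:9]` carries a chlorine on C2, which is triply bonded to N1, and N1 bears the oxide oxygen O9. In `O=C1C=CC(=O)N1C[CH:6]=[CH2:3]` the alkene C6-C3 ends in an unsubstituted methylene at C3, while C6 is joined through one methylene group to the nitrogen of a five-membered imide ring. The product `O=C1C=CC(=O)N1C[C@@H:6]1[C:2](Cl)=[N:1][O:9][CH2:3]1` shows what must happen. C2-C6 forms and O9-C3 forms. At the saddle point the reacting atoms make up a ring of five atoms.

The forecaster reasoned that the chlorine pulls electron density from the dipole and would make it a better partner for the alkene. It reasoned that the imide ring is insulated by the methylene, so that the alkene should behave like a simple terminal olefin. On the reaction energy the forecaster argued that two pi bonds would be exchanged for two sigma bonds in a five-membered ring, so the step should release much energy.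

A convention comes before any number: energies are given in electronic energy at ωB97M-V/def2-TZVP//B3LYP-D3(BJ)/def2-SVP in the gas phase, unless something else is named, and a barrier is counted from the separated molecules. The calculation finds a barrier of 8.2 kcal/mol in electronic energy above the separated molecules at ωB97M-V/def2-TZVP//B3LYP-D3(BJ)/def2-SVP in the gas phase. The blind forecast of 11.5 kcal/mol for the barrier in electronic energy above the separated molecules at ωB97M-V/def2-TZVP//B3LYP-D3(BJ)/def2-SVP in the gas phase was 3.3 kcal/mol too high. For the energy of the whole step, the blind forecast of -47.0 kcal/mol for the reaction energy in electronic energy between the separate, relaxed molecules of the two sides at ωB97M-V/def2-TZVP//B3LYP-D3(BJ)/def2-SVP in the gas phase was 14.7 kcal/mol too high.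

The same saddle point can be quoted in other kinds of energy. With the vibrational ground level included, going from electronic energy to electronic energy with zero-point energy at B3LYP-D3(BJ)/def2-SVP in the gas phase raises the barrier, counted from the separated molecules, by 1.1 kcal/mol. For the thermal step, going from electronic energy to enthalpy at B3LYP-D3(BJ)/def2-SVP in the gas phase moves the barrier, counted from the separated molecules, by 0.0 kcal/mol, which counts as about the same. The free energy of activation is the difference in free energy between the transition state and the chosen starting point, and it is the quantity that enters the rate constant. In the harmonic treatment the result is a barrier of 23.1 kcal/mol in free energy (harmonic, 1 atm) above the separated molecules at ωB97M-V/def2-TZVP//B3LYP-D3(BJ)/def2-SVP in the gas phase. Changing the standard state leads to a barrier of 21.2 kcal/mol in free energy (harmonic, 1 M) above the separated molecules at ωB97M-V/def2-TZVP//B3LYP-D3(BJ)/def2-SVP in the gas phase. With the low modes treated after Grimme the computed value is a barrier of 20.6 kcal/mol in free energy (low modes after Grimme, 1 M) above the separated molecules at ωB97M-V/def2-TZVP//B3LYP-D3(BJ)/def2-SVP in the gas phase.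

There remains the starting point of the count. The two partners can meet in a complex on the way to the saddle point, and from there the climb is a barrier of 15.1 kcal/mol in electronic energy above the complex of the two partners at ωB97M-V/def2-TZVP//B3LYP-D3(BJ)/def2-SVP in the gas phase. In free energy the same zero gives a barrier of 18.2 kcal/mol in free energy (harmonic, 1 M) above the complex of the two partners at ωB97M-V/def2-TZVP//B3LYP-D3(BJ)/def2-SVP in the gas phase. At the level of the geometry, counted from the complex of the two partners the barrier in electronic energy at B3LYP-D3(BJ)/def2-SVP in the gas phase is 9.0 kcal/mol higher than counted from the separated molecules. The depth of the complex is no sharp number here: in a double-zeta basis close partners borrow each other's basis functions, and that lowers both the complex and the transition state by a few kcal/mol against the separated molecules.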